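`[BH3-:9][NH3+:1].C[C:6](C)=[N:7]c1ccoc1`

Two methyl groups sit on C6 and a furan ring sits on N7: `[BH3-:9][NH3+:1].C[C:6](C)=[N:7]c1ccoc1>>[BH2:9][NH2:1].C[CH:6](C)[NH:7]c1ccoc1`. C6 and N7 share a double bond. On the other partner, B9 and N1 each carry three hydrogens. H9 is one of those on B9, and H1 is one of those on N1. B9 bears a formal minus charge and N1 a formal plus charge. I commit to the bond changes now. Two bonds form: H9-C6 and H1-N7. Two bonds break: B9-H9 and H1-N1. C6-N7 drops to a single bond. The imine side ends as an amine, with the former H9 on C6 and the former H1 on N7. The other side ends with two hydrogens each on B9 and N1.

The step drawn here, read from left to right, is a transfer of two hydrogens from an amine borane to an imine.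

How high should the barrier be? The forecaster reasoned that hydridic hydrogen on B9 and protic hydrogen on N1 would meet an electrophilic C6 and a basic N7. The forecaster thought the two methyl groups would make C6 less electrophilic and raise the barrier a little. It reasoned that the furan ring would make N7 a weaker base and slow the transfer of H1. How far downhill should the step go? The forecaster reasoned that losing the imine double bond would release more energy than taking two hydrogens from the other partner would cost.

Now I need numbers. Energies are given in electronic energy at ωB97M-V/def2-TZVP//B3LYP-D3(BJ)/def2-SVP in the gas phase, unless something else is named, and a barrier is counted from the separated molecules. The calculation gives a 13.2 kcal/mol barrier in electronic energy above the separated molecules at ωB97M-V/def2-TZVP//B3LYP-D3(BJ)/def2-SVP in the gas phase. The blind forecast of 22.0 kcal/mol for the barrier in electronic energy above the separated molecules at ωB97M-V/def2-TZVP//B3LYP-D3(BJ)/def2-SVP in the gas phase came out 8.8 kcal/mol too high.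

That is the bare electronic energy, and I go on one kind at a time. Zero-point energy is the vibrational energy that a molecule keeps even in its lowest vibrational state. With that term I have a 12.1 kcal/mol barrier in electronic energy with zero-point energy above the separated molecules at ωB97M-V/def2-TZVP//B3LYP-D3(BJ)/def2-SVP in the gas phase. Enthalpy is next, and I write down an 11.0 kcal/mol barrier in enthalpy above the separated molecules at ωB97M-V/def2-TZVP//B3LYP-D3(BJ)/def2-SVP in the gas phase. Free energy comes after that, and the harmonic treatment yields a 23.9 kcal/mol barrier in free energy (harmonic, 1 atm) above the separated molecules at ωB97M-V/def2-TZVP//B3LYP-D3(BJ)/def2-SVP in the gas phase. The low modes are the next thing to change, and the Grimme treatment yields a 24.2 kcal/mol barrier in free energy (low modes after Grimme, 1 atm) above the separated molecules at ωB97M-V/def2-TZVP//B3LYP-D3(BJ)/def2-SVP in the gas phase. The standard state is the last thing to change. The harmonic count now stands as a 22.0 kcal/mol barrier in free energy (harmonic, 1 M) above the separated molecules at ωB97M-V/def2-TZVP//B3LYP-D3(BJ)/def2-SVP in the gas phase. The Grimme count stands as a 22.3 kcal/mol barrier in free energy (low modes after Grimme, 1 M) above the separated molecules at ωB97M-V/def2-TZVP//B3LYP-D3(BJ)/def2-SVP in the gas phase.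

Now the starting point. So far I have counted from the separated molecules. The two partners can also sit together as a complex, and I can start there. From that complex I get a 25.3 kcal/mol barrier in electronic energy above the complex of the two partners at ωB97M-V/def2-TZVP//B3LYP-D3(BJ)/def2-SVP in the gas phase. The free energy from the same complex, with the Grimme low modes, is a 24.6 kcal/mol barrier in free energy (low modes after Grimme, 1 atm) above the complex of the two partners at ωB97M-V/def2-TZVP//B3LYP-D3(BJ)/def2-SVP in the gas phase.

Where does the step lead? The path ends with a reaction energy in electronic energy between the minima at the two ends of the path at ωB97M-V/def2-TZVP//B3LYP-D3(BJ)/def2-SVP in the gas phase that comes to -20.5 kcal/mol. I also note a reaction energy in electronic energy between the minima at the two ends of the path at B3LYP-D3(BJ)/def2-SVP in the gas phase that comes to -18.7 kcal/mol. The two sides have a reaction energy in electronic energy between the separate, relaxed molecules of the two sides at ωB97M-V/def2-TZVP//B3LYP-D3(BJ)/def2-SVP in the gas phase that comes to -27.9 kcal/mol. The blind forecast of -28.0 kcal/mol for the reaction energy in electronic energy between the separate, relaxed molecules of the two sides at ωB97M-V/def2-TZVP//B3LYP-D3(BJ)/def2-SVP in the gas phase came out 0.1 kcal/mol too low, which counts as a hit.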